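The ethyl member: `CC[C:2]1=[C:9](C(F)(F)F)[O:7][C:5](=[O:10])[C:8]1=[O:3]>>CC[C:2]([C:9](C(F)(F)F)=[O:7])=[C:8]=[O:3].[C-:5]#[O+:10]`. The trifluoroacetyl member: `O=C(C(F)(F)F)[C:2]1=[C:9](C(F)(F)F)[O:7][C:5](=[O:10])[C:8]1=[O:3]>>[O+:10]#[C-:5].O=C(C(F)(F)F)[C:2]([C:9](C(F)(F)F)=[O:7])=[C:8]=[O:3]`. The two reactions shown share their class: either one, taken from left to right as drawn, is a loss of carbon monoxide from a furan-2,3-dione to an alpha-oxoketene.

Same in both: one molecule stands on the left-hand side, a five-membered ring of C2, C9, O7, C5 and C8, with a trifluoromethyl group on C9, O3 as the carbonyl oxygen on C8, and O10 as the carbonyl oxygen on C5. Two molecules stand on the right-hand side: carbon monoxide, made of C5 and O10, and an open-chain ketene in which C2 carries C8 and C9. The bond changes are shared as well, so I note them once. O7-C5 breaks and C5-C8 breaks, which opens the ring and leaves C5 and O10 as a separate molecule. C2-C9, the ring double bond on the left-hand side, drops to a single bond. C8-C2 rises to a double bond, giving the ketene chain of C2, C8 and O3. O7-C9 rises to a double bond, making C9 a carbonyl carbon. C5-O10 is drawn double on the left-hand side and triple on the right-hand side.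

The one changed group is on C2: an ethyl group in the ethyl member, and in the trifluoroacetyl member a trifluoroacetyl group, bound through its carbonyl carbon. On both sides of each reaction it sits directly on C2, an atom whose bonds change. C2 is bonded to C8, one end of the broken C5-C8, and to C9, which is bonded to O7.

Right-hand side less left-hand side, taken between the separate, relaxed molecules of the two sides: that is either member's reaction energy; lower means more negative or less positive, and a lower member is named only where the two differ by more than 1.0 kcal/mol; reactants and products keep the structures optimised at B3LYP-D3(BJ)/def2-SVP, at whichever level their energy is computed; neither the kind of energy nor the medium changes: each number is an electronic reaction energy in the gas phase. At B3LYP-D3(BJ)/def2-SVP the reaction energy of the ethyl member is 18.4 kcal/mol and that of the trifluoroacetyl member 13.7 kcal/mol; the difference comes to 4.7 kcal/mol, and the lower value belongs to the trifluoroacetyl member. At B3LYP-D3(BJ)/def2-TZVP the ethyl member shows a reaction energy of 10.8 kcal/mol, the trifluoroacetyl member one of 5.7 kcal/mol: the trifluoroacetyl member is lower in reaction energy by 5.1 kcal/mol. The trifluoroacetyl member's reaction energy less the ethyl member's equals the energy of an exchange on paper, in which the trifluoroacetyl member's reaction runs forwards and the ethyl member's backwards. On going from B3LYP-D3(BJ)/def2-SVP to B3LYP-D3(BJ)/def2-TZVP the reaction energy of the ethyl member shifts by -7.6 kcal/mol, the one of the trifluoroacetyl member by -8.0 kcal/mol; the difference between the two changes by 0.4 kcal/mol, from -4.7 kcal/mol to -5.1 kcal/mol. Within the class (391 counted pairs from 284 reactions), 0.3 kcal/mol is the median size of a difference's change, 6.5 kcal/mol that of a reaction energy's shift; in eight pairs out of ten the change is 0.7 kcal/mol or less; of 231 pairs with a lower member at B3LYP-D3(BJ)/def2-SVP, that member is still the lower at B3LYP-D3(BJ)/def2-TZVP in 220, the other one in none, and the call is too close in 11; the pairs counted for the class include this pair. For one more pair from the class, no correction is applied: the difference at B3LYP-D3(BJ)/def2-SVP is taken over at B3LYP-D3(BJ)/def2-TZVP, and eight times out of ten that misses by 0.7 kcal/mol or less; of the 231 ranked pairs the ranking survives in 220; single reaction energies are shifted at least twice as much, 6.5 kcal/mol against 0.3 kcal/mol in the median; what is measured is the change of level, not the error of either level. The rule, applied to this pair, misses by 0.4 kcal/mol, within the 0.7 kcal/mol allowed; the trifluoroacetyl member stays the lower member, at B3LYP-D3(BJ)/def2-SVP and at B3LYP-D3(BJ)/def2-TZVP.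

How often such an estimate holds was counted on some computed cases of the class; for further cases it may hold less often.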